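Begin at the outer phenyl ring of `[O:6]=[C:2]([CH:1]1CCCCC1)[NH:4][c:3]1cc(-c2ccccc2)nn1-c1ccccc1`, case A, which sits on a pyrazole carbon beside a ring nitrogen. Walk round the pyrazole through the ring carbon bearing hydrogen to C3, which stands beside the ring nitrogen carrying the other phenyl ring. C3 joins N4, N4 holds H4 and joins C2, and C2 holds O6 by a double bond and joins C1, a carbon of a cyclohexane ring.

Begin next at the amino group of `c1cc(c(S(C[C:7]([NH:10][c:11]2cc3c(nc2)cccc3)=[O:12])(=O)=[O:9])cc1)N`, case B. It sits on a benzene ring, and the neighbouring ring carbon bears a sulfonyl sulfur with O9 and a further oxygen. The sulfur joins a methylene group, and that group joins C7, which holds O12 by a double bond. C7 joins N10, and N10 holds H10 and joins C11, a carbon of the nitrogen-containing ring of a quinoline.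

The step, each time, is a turn around the bond from carbon to nitrogen in an N-aryl amide. At the moving part the drawings share one pattern: a carbonyl carbon bonded to a nitrogen that holds a hydrogen and an aromatic ring carbon. The differences there lie in the neighbours. C2 joins a cyclohexane carbon, whereas C7 joins a methylene group bearing sulfonyl; N4 meets a pyrazole at C3, whereas N10 meets a quinoline at C11. Case B also carries a sulfonyl oxygen, O9, in the chain on the carbonyl side.

Behind both energies and geometries stands the neural network potential OrbMol v2. Now follow the atoms on the nitrogen through the turn. At the outset H4 of case A stands on the side of O6, and at the finish C3 does. The group joined through C2-C1 of case A turns as well. How does the axis respond? At the top C2-N4 of case A comes to 1.47 Å; it is 1.38 Å at the outset and 1.38 Å at the finish. What energy does the turn cost?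

Barriers count from the starting form, in gas-phase electronic energy. The rotation crosses a saddle point 14.3 kcal/mol above the start for case A. Each barrier comes from one starting conformer only. Counted from the start, the final form of case A is 1.6 kcal/mol higher. The potential approximates ωB97M-V in def2-TZVPD.

The same walk applies to the other drawing. C11 and H10 of case B trade places: C11 is on the side of O12 at the outset, H10 at the finish. The group joined through N10-C11 of case B turns as well. C7-N10 of case B reads 1.43 Å at the top, against 1.36 Å at the outset and 1.37 Å at the finish. What happens between the amide hydrogen and the sulfonyl oxygen? H10···O9 of case B moves from 2.2 Å through 3.2 Å at the top to 4.0 Å. Each molecule has one computed transition state here, and more may exist. The step demands a climb of 19.5 kcal/mol to the saddle point for case B.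

From case A to case B the barrier goes up by 5.2 kcal/mol. The step of case B ends 5.7 kcal/mol above its start. The molecules differ in more than the groups next to the axis.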